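`FC(F)(F)c1cccc(C[S:6][O:7][CH2:8][C:4]#[CH:9])c1`

The ring in which the bonds change holds five atoms, S6, O7, C8, C4 and C9, as the reaction of the 3-(trifluoromethyl)phenyl member shows: `FC(F)(F)c1cccc(C[S:6][O:7][CH2:8][C:4]#[CH:9])c1>>FC(F)(F)c1cccc(C[S@@:6]([CH:9]=[C:4]=[CH2:8])=[O:7])c1`. In the reactant, S6 is bonded to O7, O7 to C8, C8 to C4, and C4 to C9 by a triple bond. C9-S6 forms and C8-O7 breaks in the same step, and the three carbons end as an allene chain on S6, with O7 drawn doubly bonded to S6. The second member is the 4-methylphenyl member, `[CH:9]#[C:4][CH2:8][O:7][S:6]Cc1ccc(C)cc1`. The two differ in the group on the benzene ring: trifluoromethyl at the meta position in one, methyl at the para position in the other. That group stands outside the ring of five, on a benzene ring that a methylene carbon links to S6. Does a change at that remove reach the barrier? Does it reach the new bond at S6, the breaking bond at C8, or both?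

Throughout, energies are given in electronic energy at ωB97M-V/def2-TZVP//B3LYP-D3(BJ)/def2-SVP in the gas phase, unless something else is named, and a barrier is counted from the reactant at its lowest located minimum. From the 3-(trifluoromethyl)phenyl member to the 4-methylphenyl member the barrier in electronic energy above the reactant at its lowest located minimum at ωB97M-V/def2-TZVP//B3LYP-D3(BJ)/def2-SVP in the gas phase goes down by 1.5 kcal/mol, from 24.2 kcal/mol to 22.7 kcal/mol.

Now the transition states. Here bond orders are Wiberg bond orders in the IAO basis, at B3LYP-D3(BJ)/def2-SVP. S6 is the reacting atom linked to the varied ring. The bond to ask about next is C9-S6. How long is it at each saddle point? C9-S6 at the transition state of the 4-methylphenyl member, 2.25 Å, is shorter than that bond at the transition state of the 3-(trifluoromethyl)phenyl member, 2.36 Å. How much of its change in bond order has it made? The share of its change in bond order that C9-S6 has made at the transition state of the 4-methylphenyl member, 53%, is larger than that at the transition state of the 3-(trifluoromethyl)phenyl member, 44%.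

Then the breaking bond: how do its length and its progress compare? C8-O7 at the transition state of the 4-methylphenyl member, 1.81 Å, is shorter than that bond at the transition state of the 3-(trifluoromethyl)phenyl member, 1.86 Å, and the share of its change in bond order that C8-O7 has made at the transition state of the 3-(trifluoromethyl)phenyl member, 47%, and that at the transition state of the 4-methylphenyl member, 44%, are about the same. Within the 3-(trifluoromethyl)phenyl member, how do the two bonds stand to each other? C8-O7 and C9-S6 are about equally far along at the transition state of the 3-(trifluoromethyl)phenyl member. And the place of the saddle point along the path? The transition state is central in both members.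

Where does the step end? The reaction energy in electronic energy between the separate, relaxed molecules of the two sides at ωB97M-V/def2-TZVP//B3LYP-D3(BJ)/def2-SVP in the gas phase for the 3-(trifluoromethyl)phenyl member, -4.9 kcal/mol, and that for the 4-methylphenyl member, -4.6 kcal/mol, are about the same.

Does the C9-S6 distance at the transition state go along with the barrier in this pair?

In this pair the lower barrier in electronic energy above the reactant at its lowest located minimum at ωB97M-V/def2-TZVP//B3LYP-D3(BJ)/def2-SVP in the gas phase goes with the shorter C9-S6 distance at the transition state.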